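What can I say about this barrier before anything is computed for this molecule? I start with the drawings. One partner is `C/[CH:3]=[CH:7]\N`. It carries a carbon-carbon double bond between C3 and C7, with a methyl group on C3 and an amino group on C7. The other partner is `C=[CH:9][NH2:2]`. Here the nitrogen N2 sits on C9, and C9 is doubly bonded to a terminal methylene carbon. The product is `C=[CH:9][CH:3](C)[CH:7](N)[NH2:2]`.

I compare the two sides bond by bond. C3-C9 forms. C7-N2 forms. N2-C9 breaks. C7-C3 drops to a single bond. So the amino group leaves C9 and lands on C7, while the vinyl carbon C9 attaches to C3. In the product, C7 holds two amino groups. The four reacting atoms, C3, C7, N2 and C9, close a ring of four atoms at the transition state. I commit to that reading and move on.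

Now I look for relatives. What makes a set of reactions relatives of this one?

What makes these reactions one class: C3-C9 and C7-N2 form, N2-C9 breaks, and C7-C3 changes its bond order; two reactant molecules; the RGD1 data set, computed anew at B3LYP-D3(BJ)/def2-SVP. Nothing else is shared by rule. The numbers of the class are counted over 47 of the reactions of this class from the RGD1 data set that we have computed anew, each with a path of our own that joins its two ends.

Before I lean on such a set, I ask how well it predicts its own members. For that I need a convention: energies are given in electronic energy at ωB97M-V/def2-TZVP//B3LYP-D3(BJ)/def2-SVP in the gas phase, unless something else is named, and a barrier is counted from the complex of the two partners. The test over the set gives a mean absolute error of 7.3 kcal/mol for the card's own estimate of the barrier in electronic energy (the median of the other members), each member left out in turn. As a second check, for 15% of the members the left-out estimate lies within two kcal/mol of the calculated barrier. I keep both numbers in mind as the width of the tool.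

Where does the set sit? Its centre is a median barrier of the class of 56.5 kcal/mol in electronic energy above the complex of the two partners. Toward the easy end there is a 10th-percentile barrier of the class of 45.6 kcal/mol. The median is my anchor.

What does this give for my case? Here the verdict comes in one clause: the class card's estimate of 56.4 kcal/mol for the barrier in electronic energy above the complex of the two partners at ωB97M-V/def2-TZVP//B3LYP-D3(BJ)/def2-SVP in the gas phase, made without this reaction, came out 6.9 kcal/mol too low.

Now the reaction's own energies. For the climb, the calculation finds a barrier of 63.3 kcal/mol in electronic energy above the complex of the two partners at ωB97M-V/def2-TZVP//B3LYP-D3(BJ)/def2-SVP in the gas phase. Across the whole path it has a reaction energy of -12.6 kcal/mol in electronic energy between the minima at the two ends of the path at ωB97M-V/def2-TZVP//B3LYP-D3(BJ)/def2-SVP in the gas phase.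

The lengths come last. What do the saddle points of the set look like? They show a median C7-N2 length of 2.02 Å at the transition states of the class and a median N2-C9 length of 1.54 Å. For the carbon-carbon contact I have a 10th-percentile C3-C9 length of 1.60 Å.

How do the three estimates do for my own saddle point? I take the bonds one at a time. For the carbon-carbon bond, the class card's estimate of 1.80 Å for C3-C9 at the transition state, made without this reaction, came out 0.14 Å too long. For the new bond to nitrogen, the class card's estimate of 2.02 Å for C7-N2 at the transition state, made without this reaction, came out 0.11 Å too long. For the old bond to nitrogen, the class card's estimate of 1.54 Å for N2-C9 at the transition state, made without this reaction, came out exactly right. The optimised saddle point itself has C3-C9 at 1.66 Å and C7-N2 at 1.91 Å and N2-C9 at 1.54 Å at the transition state.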